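Which bonds have to be made and broken in `Clc1ccccc1-[n:2]1[n:8][n:7][c:5](-c2ccccc2)[n:3]1>>Clc1ccccc1[N-:2][N+:3]#[C:5]c1ccccc1.[N:8]#[N:7]`, and how high is the barrier of this step?

The step drawn here, read from left to right, is a loss of dinitrogen from a 2,5-disubstituted tetrazole to a nitrile imine.

Start with the bonds, by their labels. C5-N7 breaks and N2-N8 breaks: those two have to be cut. C5-N3 and N8-N7 are kept, and each of them changes in order. No bond has to be made between atoms that are apart in the reactant: each pair that ends up joined by a new multiple bond already consists of neighbours in the ring.

Now place those bonds in the reactant. It is a five-membered ring of four nitrogen atoms and one carbon atom. Read round it: N2 is bonded to N8, N8 to N7, N7 to C5, C5 to N3, and N3 closes the ring back to N2. Two ring atoms carry a substituent. N2 bears a benzene ring with a chlorine atom on the carbon next to the point of attachment. C5 bears an unsubstituted phenyl group. N3, N7 and N8 carry nothing beyond their ring neighbours, and the reactant as drawn has no formal charges.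

Mark the two cuts on that ring and it divides into two fragments, one of two atoms and one of three. The two-atom fragment holds N7 and N8, with no substituent on either atom. The three-atom fragment is an open chain in which N2 and N3 remain bonded to each other, and N3 remains bonded to C5.

What is new in the products is this: N8 and N7 share a triple bond as dinitrogen, N3 and C5 share a triple bond in the nitrile imine, N2 carries a formal negative charge beside its chlorine-bearing aryl group, and N3 carries a formal positive charge.

Counted from the reactant at its lowest located minimum; in this class one molecule passes through the saddle point; all at B3LYP-D3(BJ)/def2-SVP, geometries and harmonic frequencies too, as an ideal gas at 298.15 K and 1 atm.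

A Gibbs free energy of activation adds to the electronic barrier the changes in zero-point energy, thermal enthalpy and, times minus the temperature, entropy.

The barrier goes from 34.4 kcal/mol in electronic energy to 29.7 kcal/mol in free energy: by -4.7 kcal/mol.

By itself the entropy term is -1.8 kcal/mol: on one molecule's way to the saddle point, translation and nearly all rotation stay as they were.

Four in five of 197 counted reactions of the class show a correction from -5.0 kcal/mol to -4.1 kcal/mol, median -4.7 kcal/mol; here it lies inside that range.

For a further reaction of the class: its electronic barrier less 4.7 kcal/mol, margin 0.6 kcal/mol: enough in at least four of five counted reactions.

For this reaction the median correction gives 29.7 kcal/mol, the computed barrier 29.7 kcal/mol: a gap of 0.0 kcal/mol, inside the margin.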